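`CO[C:1]([CH:7]=[CH2:8])=[CH2:3].CN(C)C(=O)[C:2]#[CH:9]`

Ring first. At the saddle point the reacting atoms C1, C7, C8, C2, C9 and C3 form a ring of six atoms, in this step: `CO[C:1]([CH:7]=[CH2:8])=[CH2:3].CN(C)C(=O)[C:2]#[CH:9]>>CO[C:1]1=[CH:7][CH2:8][C:2](C(=O)N(C)C)=[CH:9][CH2:3]1`. Reading the two sides as drawn: C1 carries the methoxy group and sits in the four-carbon chain C3, C1, C7, C8; C2 carries the dimethylamide group and is one end of the triple bond C2-C9. Two bonds form, C8-C2 and C3-C9. C7-C1 rises to a double bond. C8-C7 drops to a single bond, and so does C1-C3. C2-C9, drawn triple on the left, is drawn double on the right. The product holds a six-membered ring with the methoxy group on C1 and the dimethylamide group on C2.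

The step drawn here, read from left to right, is a Diels-Alder reaction with an alkyne as the dienophile. Turning an acyl group about its bond to the alkyne carbon can give more than one saddle point, and only one of them is given here, so its barrier is not shown to be the lowest; a check of eight reactions of amide, aldehyde, trifluoromethyl ketone and diester alkynes (b3lyp-d3bj with def2-svp, up to five starts each) found two to four, the two lowest about the same in height on six, close on two.

Open points for my notes: how high is this saddle point at the level where it was located, what does each other level give on those same structures, and how far does each value lie from the first one? The saddle point and the minima on both sides were optimised at B3LYP-D3(BJ)/def2-SVP. Every other level here is a single point on those geometries.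

Here the level is B3LYP-D3(BJ)/def2-SVP in the gas phase, energies are told in electronic energy and a barrier is measured from the separated molecules, save where something else is named. The geometry's own level gives a barrier that comes to 14.1 kcal/mol above the separated molecules, in electronic energy at B3LYP-D3(BJ)/def2-SVP in the gas phase.

Now the single points. The first two levels share a functional and differ in basis set. The first of the pair has a barrier that comes to 19.4 kcal/mol above the separated molecules, in electronic energy at M06-2X/6-311+G(d,p)//B3LYP-D3(BJ)/def2-SVP in the gas phase. The second of the pair has a barrier that comes to 20.5 kcal/mol above the separated molecules, in electronic energy at M06-2X/def2-TZVP//B3LYP-D3(BJ)/def2-SVP in the gas phase. The next level on my list gives a barrier that comes to 14.1 kcal/mol above the separated molecules, in electronic energy at PBE0-D3(BJ)/def2-TZVP//B3LYP-D3(BJ)/def2-SVP in the gas phase. Then come the final two levels, and the first of them yields a barrier that comes to 20.7 kcal/mol above the separated molecules, in electronic energy at ωB97M-V/def2-TZVP//B3LYP-D3(BJ)/def2-SVP in the gas phase. The final level of the set yields a barrier that comes to 18.4 kcal/mol above the separated molecules, in electronic energy at ωB97X-D/def2-SVP//B3LYP-D3(BJ)/def2-SVP in the gas phase.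

Now the other end of the path: where does the product lie against the separated reactants? The starting level has a reaction energy of -67.3 kcal/mol between the separate, relaxed molecules of the two sides, in electronic energy at B3LYP-D3(BJ)/def2-SVP in the gas phase. The first of the pair gives a reaction energy of -63.6 kcal/mol between the separate, relaxed molecules of the two sides, in electronic energy at M06-2X/6-311+G(d,p)//B3LYP-D3(BJ)/def2-SVP in the gas phase. Its partner gives a reaction energy of -62.6 kcal/mol between the separate, relaxed molecules of the two sides, in electronic energy at M06-2X/def2-TZVP//B3LYP-D3(BJ)/def2-SVP in the gas phase. Next on the list comes a reaction energy of -70.9 kcal/mol between the separate, relaxed molecules of the two sides, in electronic energy at PBE0-D3(BJ)/def2-TZVP//B3LYP-D3(BJ)/def2-SVP in the gas phase. Then I note a reaction energy of -64.9 kcal/mol between the separate, relaxed molecules of the two sides, in electronic energy at ωB97M-V/def2-TZVP//B3LYP-D3(BJ)/def2-SVP in the gas phase. The set closes with a reaction energy of -73.4 kcal/mol between the separate, relaxed molecules of the two sides, in electronic energy at ωB97X-D/def2-SVP//B3LYP-D3(BJ)/def2-SVP in the gas phase.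

What remains is each barrier set against the geometry's own level, in the same order of levels. For the first of the pair, going from B3LYP-D3(BJ)/def2-SVP to M06-2X/6-311+G(d,p)//B3LYP-D3(BJ)/def2-SVP, in electronic energy in the gas phase, raises the barrier, counted from the separated molecules, by 5.3 kcal/mol. For its partner, going from B3LYP-D3(BJ)/def2-SVP to M06-2X/def2-TZVP//B3LYP-D3(BJ)/def2-SVP, in electronic energy in the gas phase, raises the barrier, counted from the separated molecules, by 6.4 kcal/mol. Next on the list, going from B3LYP-D3(BJ)/def2-SVP to PBE0-D3(BJ)/def2-TZVP//B3LYP-D3(BJ)/def2-SVP, in electronic energy in the gas phase, moves the barrier, counted from the separated molecules, by 0.0 kcal/mol: the two values count as about the same. Then, going from B3LYP-D3(BJ)/def2-SVP to ωB97M-V/def2-TZVP//B3LYP-D3(BJ)/def2-SVP, in electronic energy in the gas phase, raises the barrier, counted from the separated molecules, by 6.6 kcal/mol. And for the final level, going from B3LYP-D3(BJ)/def2-SVP to ωB97X-D/def2-SVP//B3LYP-D3(BJ)/def2-SVP, in electronic energy in the gas phase, raises the barrier, counted from the separated molecules, by 4.3 kcal/mol.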